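`CS[C:3]1=[C:4](C)[C@:7]2(Cl)[C:5](=O)[O:1][C@H:8]1[CH:2]=[CH:6]2`

The position that varies in this series is C3, and four groups are tried there: methylthio, trifluoromethyl, phenyl and bromo. The methylthio member reacts as drawn in `CS[C:3]1=[C:4](C)[C@:7]2(Cl)[C:5](=O)[O:1][C@H:8]1[CH:2]=[CH:6]2>>O=[C:5]=[O:1].CS[c:3]1[cH:8][cH:2][cH:6][c:7](Cl)[c:4]1C`. The other three reactants are `CC1=C(C(F)(F)F)[C@@H]2C=C[C@@]1(Cl)C(=O)O2` with the trifluoromethyl group, `CC1=C(c2ccccc2)[C@@H]2C=C[C@@]1(Cl)C(=O)O2` with the phenyl group and `CC1=C(Br)[C@H]2C=C[C@]1(Cl)C(=O)O2` with the bromo group.

All four share one skeleton. Two bridgehead carbons are joined by three bridges of two atoms each, and any two bridges make up a six-membered ring, giving three such rings in the molecule. The bridgeheads are C7, which carries chlorine, and C8, which carries hydrogen. One bridge is the cyclic ester link made of C5 and O1, with a carbonyl oxygen on C5. The second bridge is C2 and C6, joined by a double bond. The third is C3 and C4, also joined by a double bond, with a methyl group on C4 and the varied group on C3.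

In every member two bonds break in the same step, C7-C5 and C8-O1, and the bridge that they held leaves as carbon dioxide. C5 starts with three neighbours and ends with two, both of them oxygen, and O1-C5 rises to a double bond. The six carbons left behind, C2, C3, C4, C6, C7 and C8, remain as a benzene ring. C7-C6, C7-C4, C2-C8 and C8-C3 are drawn single in the reactant, C6-C2 and C4-C3 are drawn double, and all six are ring bonds of the benzene ring in the product. Chlorine, methyl and the varied group stay on the three neighbouring ring atoms C7, C4 and C3.

The group that varies sits close to the reacting atoms without being part of the bonds that break. C3 is bonded directly to C8, the carbon that gives up O1. C3 reaches C7, the carbon that gives up C5, only through C4. Counted along the ring, the point of attachment therefore lies one bond from C8 and two bonds from C7. The members fall into three sets by the atom that joins the group to C3. That atom is carbon in the trifluoromethyl and phenyl members, sulfur in the methylthio member and bromine in the bromo member, where a single atom is the whole group. Within the carbon set, the trifluoromethyl group offers a saturated carbon bearing three fluorines, and the phenyl group offers a carbon of a second benzene ring.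

Three questions are open. How high is the barrier to losing carbon dioxide, and how far does it move with the group on C3? Does the reaction energy change from member to member along with it? And what do the two breaking bonds look like at the transition state of each member?

The energies come next. Energies are given in electronic energy at ωB97M-V/def2-TZVP//B3LYP-D3(BJ)/def2-SVP in the gas phase, unless something else is named, and a barrier is counted from the reactant at its lowest located minimum. Two pairs of members, set side by side, bring in all four barriers. The barrier in electronic energy above the reactant at its lowest located minimum at ωB97M-V/def2-TZVP//B3LYP-D3(BJ)/def2-SVP in the gas phase for the trifluoromethyl member, 18.4 kcal/mol, is lower than that for the methylthio member, 19.8 kcal/mol. In the second pair, the barrier in electronic energy above the reactant at its lowest located minimum at ωB97M-V/def2-TZVP//B3LYP-D3(BJ)/def2-SVP in the gas phase for the phenyl member, 19.5 kcal/mol, and that for the bromo member, 19.2 kcal/mol, are about the same. Across the four members the calculation gives a range of 1.4 kcal/mol between the lowest and the highest value of the barrier in electronic energy above the reactant at its lowest located minimum at ωB97M-V/def2-TZVP//B3LYP-D3(BJ)/def2-SVP in the gas phase in the series. Beside it stands a range of 1.2 kcal/mol between the lowest and the highest value of the barrier in electronic energy above the reactant at its lowest located minimum at B3LYP-D3(BJ)/def2-SVP in the gas phase in the series.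

The next quantity is the energy of the whole reaction, from the bicyclic reactant to the benzene ring and carbon dioxide. How does it run through the members? In rising order of the reaction energy in electronic energy between the separate, relaxed molecules of the two sides at ωB97M-V/def2-TZVP//B3LYP-D3(BJ)/def2-SVP in the gas phase: the trifluoromethyl member, -46.7 kcal/mol, and the bromo member, -46.2 kcal/mol, about the same; the methylthio member, -44.4 kcal/mol, and the phenyl member, -44.2 kcal/mol, about the same.

The saddle point itself remains to be read, bond by bond and atom by atom. Charges are IAO charges and bond orders are Wiberg bond orders in the IAO basis, at B3LYP-D3(BJ)/def2-SVP. How far apart are the atoms of the two breaking bonds in each member? The optimised structures have C7-C5 at 1.81 Å and C8-O1 at 1.89 Å at the transition state of the methylthio member, and C7-C5 at 1.83 Å and C8-O1 at 1.86 Å at the transition state of the trifluoromethyl member. The remaining two have C7-C5 at 1.80 Å and C8-O1 at 1.89 Å at the transition state of the phenyl member, and C7-C5 at 1.82 Å and C8-O1 at 1.88 Å at the transition state of the bromo member.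

Where on the path does each saddle point stand? The transition state of the methylthio member is central, and the transition state of the trifluoromethyl member is central. The transition state of the bromo member is central, whereas the transition state of the phenyl member is early. Which of the two breaking bonds has come further in that phenyl case? C8-O1 is further along than C7-C5 at the transition state of the phenyl member.

The charges remain, compared across the members. The leaving oxygen comes up for comparison now, as the atom that parts from the ring carbon. The calculation places -0.38 e on O1 at the transition state of the methylthio member and -0.37 e on O1 at the transition state of the trifluoromethyl member. Beside these stand -0.39 e on O1 at the transition state of the phenyl member and -0.38 e on O1 at the transition state of the bromo member. Its former partner is the bridgehead next to the group that varies, the one atom of the breaking bonds directly bonded to C3. That carbon has 0.05 e on C8 at the transition state of the methylthio member and 0.06 e on C8 at the transition state of the trifluoromethyl member. The series closes with 0.06 e on C8 at the transition state of the phenyl member and 0.05 e on C8 at the transition state of the bromo member.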